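`CC(=O)[N-:2]/[N+:3](C)=[N:9]/C.[CH:7]#[CH:6]`

Two bonds form in this reaction, N9-C7 and N2-C6, and no drawn bond breaks: N9-N3 drops to a single bond, and C7-C6, a triple bond in ethyne, is a double bond in the product. The whole change is written as `CC(=O)[N-:2]/[N+:3](C)=[N:9]/C.[CH:7]#[CH:6]>>CC(=O)[N:2]1[N:3](C)[N:9](C)[CH:7]=[CH:6]1`.

One reactant, `CC(=O)[N-:2]/[N+:3](C)=[N:9]/C`, is an open chain of three nitrogen atoms, N2, N3 and N9. N3 stands in the middle of the chain and carries a methyl group and the formal positive charge. N2, at one end, carries the formal negative charge and an acetyl group, attached through its carbonyl carbon. N9, at the other end, carries a methyl group of its own. The two ends of the chain therefore differ as drawn: one bears an acetyl group, the other a methyl group.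

The other reactant, `[CH:7]#[CH:6]`, is ethyne. Its carbon atoms, C7 and C6, each carry one hydrogen and no other substituent. The reacting atoms of the two molecules are thus the two ends of the nitrogen chain and the two carbon atoms of ethyne: C7 goes to the methyl-bearing end, and C6 goes to the acetyl-bearing end.

The product, `CC(=O)[N:2]1[N:3](C)[N:9](C)[CH:7]=[CH:6]1`, is a five-membered ring. Going round it, one meets N2, N3, N9, C7 and C6, and C6 is bonded back to N2, so the ring holds three adjacent nitrogen atoms and two carbon atoms. Every group stays on the atom that held it in the chain. The acetyl group sits on N2, which is now bonded to C6. The two methyl groups sit on the neighbouring ring atoms N3 and N9. C7 and C6 each still bear their hydrogen. The product is drawn neutral, with no formal charge on any atom.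

As drawn, this reaction is a 1,3-dipolar cycloaddition of an azimine to an alkyne; a card of that class is counted over 36 such reactions that we have computed ourselves, each with a path that joins its two ends; all of them pair an azimine with an internal alkyne or ethyne. At ωB97M-V/def2-TZVP//B3LYP-D3(BJ)/def2-SVP in the gas phase, all energies are electronic; a barrier counts from the separated molecules. The card's barriers have a median of 13.7 kcal/mol; eight of ten lie between 8.0 kcal/mol and 21.5 kcal/mol. The card's test on itself: each member is left out in turn and given the median of the others; the mean absolute error is 3.5 kcal/mol, and 53% of the estimates lie within two kcal/mol. For this reaction the estimate, the median of the other members, is 13.5 kcal/mol. Computed for this reaction itself, the barrier is 14.4 kcal/mol. That lies inside the span of the card's middle eight tenths. The estimate came out 0.9 kcal/mol too low, a miss smaller than the card's mean error of 3.5 kcal/mol. At the saddle point, N9-C7: between 2.08 Å and 2.20 Å in eight of ten of the card's reactions, 2.16 Å by the card's estimate, 2.14 Å in the calculation; N2-C6: between 2.12 Å and 2.22 Å in eight of ten of the card's reactions, 2.19 Å by the card's estimate, 2.15 Å in the calculation. By how far its bonds have changed, this is an early transition state.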